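`C/[N:7]=[C:9](\c1cccnc1)[O:3][c:8]1ccccc1`

C8-N7 has to be made and C8-O3 has to be broken in `C/[N:7]=[C:9](\c1cccnc1)[O:3][c:8]1ccccc1>>C[N:7]([C:9](c1cccnc1)=[O:3])[c:8]1ccccc1`. As drawn, from left to right, this step is a Chapman rearrangement.

The drawing shows one molecule on each side, with nothing added and nothing released. On the left stands an aryl imidate. Its carbon C9 is double-bonded to N7 and single-bonded to O3, and O3 links C9 to C8, a carbon of the phenyl ring. On the right stands a tertiary amide, an isomer of the left-hand molecule: it holds the same atoms, joined differently. The phenyl ring is now attached through C8 to N7, and O3 has no link to the ring. C8 is the one carbon of that six-membered ring with a bond that changes, and the ring carries no substituent elsewhere. O3-C9 rises to a double bond, which gives the carbonyl group of the amide. C9-N7 drops to a single bond, and with C8-N7 in place, N7 carries three single bonds to carbon: C9, C8 and its methyl group. C9 also carries a pyridine ring, joined at a carbon meta to the ring nitrogen. Neither molecule carries a formal charge, and no hydrogen sits on C8, O3, C9 or N7 on either side. On the left N7 has two neighbouring atoms; on the right it has three, and O3 has gone from two neighbouring atoms to one.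

The class is one in which one molecule becomes another; for both reaction energies the reactant side's energy is taken off the product side's: a difference between the reactant and the product, each at its lowest located minimum; the geometries, the harmonic frequencies and the energies all come from one level, B3LYP-D3(BJ)/def2-SVP in the gas phase; 298.15 K, every species an ideal gas at 1 atm. The correction of this step is +1.0 kcal/mol: its reaction energy is -22.3 kcal/mol in electronic energy and -21.3 kcal/mol in free energy. The number of molecules stays the same, so translation and nearly all rotation carry over: the entropy term alone comes to +0.4 kcal/mol; beside the entropy term stands +0.6 kcal/mol of zero-point energy and thermal enthalpy. Whatever the class, over 14,077 computed steps in which one molecule becomes another, the largest with 26 non-hydrogen atoms, the corrections centre on a median of 0.0 kcal/mol, with four in five between -1.7 kcal/mol and +2.8 kcal/mol; so a step of no known class is estimated by its electronic reaction energy unchanged, with 2.8 kcal/mol as the margin. Set apart as this class, 151 counted steps show a median correction of +1.0 kcal/mol, with +0.4 kcal/mol to +1.9 kcal/mol for four in five; the step told here stands inside that range. To estimate the reaction energy in free energy of a further step of this class, add 1.0 kcal/mol to its electronic reaction energy and allow 0.9 kcal/mol (how far that range reaches from its median); it is the correction's spread that the margin measures: how accurate the reaction energy is at this level is another matter. Worked on this step, the rule by the count of molecules keeps -22.3 kcal/mol; computed: -21.3 kcal/mol; 1.0 kcal/mol apart, inside the count's margin of 2.8 kcal/mol. With the class's median, -22.3 kcal/mol plus 1.0 kcal/mol, the estimate for this step, -21.3 kcal/mol, meets the computed value to the tenth; here the class's rule comes nearer.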